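The bonds to make and to break carry their atom labels in the reaction as drawn: `O=[C:1]=[CH:8]F.CC(C)(C)C[CH:7]=[O:5]>>CC(C)(C)C[C@@H:7]1[C@H:8](F)[C:1](=O)[O:5]1`. The step drawn here, read from left to right, is a [2+2] cycloaddition of a ketene with a carbonyl compound to a beta-lactone. Two bonds have to be made, C8-C7 and C1-O5. No bond is drawn as breaking outright: C8-C1 drops to a single bond, and C7-O5 drops to a single bond.

The ketene, `O=[C:1]=[CH:8]F`, is a small molecule. C1 stands at its centre and has two double bonds, one to an unlabelled oxygen and one to C8. C1 carries no hydrogen. C8 stands at the end of the chain and carries one fluorine and one hydrogen. That fluorine is the one substituent on the ketene that is neither hydrogen nor the carbonyl oxygen.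

The aldehyde, `CC(C)(C)C[CH:7]=[O:5]`, reacts at its carbonyl group. C7 is double-bonded to O5 and carries one hydrogen. Its other neighbour is a methylene group, and that methylene bears a tert-butyl group. The branched carbon therefore stands one atom away from C7, with the methylene between them.

The two molecules join carbon to carbon at C8 and C7, and carbon to oxygen at C1 and O5. The product, `CC(C)(C)C[C@H:7]1[O:5][C:1](=O)[C@H:8]1F`, has a new four-membered ring of C7, C8, C1 and O5. In it, C1 keeps its unlabelled oxygen as a carbonyl group and now bears O5 as well. C8 keeps its fluorine and hydrogen, C7 keeps its hydrogen and its methylene group, and both are drawn as stereocentres with a defined configuration.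

Barriers from the separated molecules, in electronic energy, in the gas phase, on geometries optimised at B3LYP-D3(BJ)/def2-SVP. 0.0 kcal/mol: by so much this step's barrier moves from M06-2X/def2-TZVP, 18.9 kcal/mol, to ωB97M-V/def2-TZVP, 18.9 kcal/mol. The class's own record, 357 steps computed alike: a median move of -0.9 kcal/mol, eight of ten from -1.3 kcal/mol to 0.0 kcal/mol: this step lies at the upper edge of that span. What to allow for on a next step of this class computed alike: 0.9 kcal/mol around the barrier at M06-2X/def2-TZVP with the class's median added, as in eight of ten or more of these steps. This step's own sum, 18.0 kcal/mol, misses its barrier at ωB97M-V/def2-TZVP by 0.9 kcal/mol: within the allowance.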